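What bonds have to be made and broken in `FC(F)(F)c1ccc([N:8]=[N+:1]=[N-:7])cc1.CC[C:2]#[C:3]C>>CC[c:2]1[n:8](-c2ccc(C(F)(F)F)cc2)[n:1][n:7][c:3]1C`, and how high is the barrier of this step?

The step drawn here, read from left to right, is a 1,3-dipolar cycloaddition of an azide to an alkyne.

N8-C2 and N7-C3 have to be made: these are the two new bonds, and both join the azide to the alkyne. No bond breaks. Three bonds stay in place at a reduced order: N8-N1 and N1-N7 in the azide, and C2-C3 in the alkyne.

The first molecule, `[N-:7]=[N+:1]=[N:8]c1ccc(C(F)(F)F)cc1`, is an aryl azide. Its three nitrogen atoms stand in an open chain, N8, N1, N7, with N1 in the middle. As drawn, N8 is doubly bonded to N1 and N1 is doubly bonded to N7; N1 has a formal positive charge and N7 a formal negative charge. N8 is the end of the chain attached to the benzene ring, and N7 is the terminal atom, bearing nothing else. The benzene ring has a trifluoromethyl group at the position para to N8.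

The second molecule, `C[C:3]#[C:2]CC`, is an internal alkyne. C2 and C3 are joined by a triple bond. C2 bears an ethyl group and C3 a methyl group, and neither alkyne carbon has a hydrogen atom. The aryl-bearing N8 meets the ethyl-bearing C2, and the terminal N7 meets the methyl-bearing C3.

At the saddle point the reacting atoms N8, N1, N7, C3 and C2 form a ring of five atoms.

The product, `CC[c:2]1[c:3](C)[n:7][n:1][n:8]1-c1ccc(C(F)(F)F)cc1`, is new by its five-membered triazole ring, in which N8 bears the aryl group, C2 the ethyl group and C3 the methyl group.

Gas phase, electronic energies, barriers from the separated molecules; the geometries come from B3LYP-D3(BJ)/def2-SVP.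

-3.0 kcal/mol: by so much this step's barrier moves from M06-2X/def2-TZVP, 23.4 kcal/mol, to ωB97M-V/def2-TZVP, 20.4 kcal/mol.

The class's own record, 131 steps computed alike: a median move of -2.7 kcal/mol, eight of ten from -3.2 kcal/mol to -2.3 kcal/mol: this step lies inside that span.

What to allow for on a next step of this class computed alike: 0.5 kcal/mol around the barrier at M06-2X/def2-TZVP with the class's median added, as in eight of ten or more of these steps.

On this step itself 23.4 kcal/mol with the median added gives 20.7 kcal/mol, 0.3 kcal/mol from the 20.4 kcal/mol at ωB97M-V/def2-TZVP: within that allowance; without the median added the miss is 3.0 kcal/mol; this step is one of the 131 steps counted.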